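`Fc1ccc([C:8](=[O:2])[SiH3:1])cc1`

Si1-C8 is the bond to be broken and Si1-O2 the bond to be made, in this reaction: `Fc1ccc([C:8](=[O:2])[SiH3:1])cc1>>Fc1ccc([C:8][O:2][SiH3:1])cc1`. The step drawn here, read from left to right, is a 1,2-shift of silicon from carbon to oxygen in an acylsilane.

Start on the left. The reactant is a single neutral molecule, and C8 is its centre. As drawn, C8 has three neighbours: O2 through a double bond, Si1 through a single bond, and one carbon of a benzene ring through a single bond. O2 has C8 as its one neighbour. Si1 bears three hydrogens beside its bond to C8, and it carries no carbon group other than C8. The ring has six carbons and one substituent besides C8: a fluorine on the carbon straight across the ring from the carbon that bears C8, the para position.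

Now the changes between the labelled atoms. Si1-C8 breaks. Si1-O2 forms. C8-O2 drops to a single bond. The fluorine, the six ring carbons and the three hydrogens on silicon keep the bonds they have on the left, and the bond from C8 to the ring stays as well. One molecule goes in and one molecule comes out, with no partner and no atom gained or lost.

The product is new at one place: O2 now stands between C8 and Si1, joined to each by a single bond, and C8 bears two bonds alone, one to O2 and one to the ring, with no charge drawn on it.

B3LYP-D3(BJ)/def2-SVP, gas phase, for energies, geometries and harmonic frequencies alike; in this class one molecule passes through the saddle point, and both barriers count from the reactant at its lowest located minimum. Zero-point energy is what a molecule's vibrations keep at absolute zero; a barrier takes in its change from starting point to saddle point. In electronic energy 34.6 kcal/mol, with zero-point energy 34.3 kcal/mol: this reaction's correction comes to -0.3 kcal/mol. 81 reactions counted for the class: a median correction of -0.7 kcal/mol, four in five between -1.1 kcal/mol and -0.4 kcal/mol. For a further reaction of the class: its electronic barrier less 0.7 kcal/mol, margin 0.4 kcal/mol: enough in at least four of five counted reactions. Here: 34.6 kcal/mol less 0.7 kcal/mol leaves 33.9 kcal/mol, against 34.3 kcal/mol computed: 0.4 kcal/mol apart, inside the margin.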